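Start with the groups on the reacting atoms. In the triazine `CN(C)[c:1]1nc[cH:6][n:5][n:7]1`, C1 carries a dimethylamino group and stands between N7 and the ring's remaining nitrogen, the one with no label. C6 carries a hydrogen and is bonded to N5 and to an unlabelled ring carbon that also bears a hydrogen. N5 and N7 are bonded to each other and carry no substituent. In the alkyne `c1cncc([C:9]#[CH:8])c1`, C8 is the terminal carbon with its hydrogen, and C9 is bonded to a carbon of a pyridine ring, with one ring carbon between that point and the ring nitrogen. The step as drawn is `CN(C)[c:1]1nc[cH:6][n:5][n:7]1.c1cncc([C:9]#[CH:8])c1>>CN(C)[c:1]1nc[cH:6][cH:8][c:9]1-c1cccnc1.[N:5]#[N:7]`.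

The step drawn here, read from left to right, is a Diels-Alder reaction of a triazine or pyridazine with an alkyne in which dinitrogen leaves in the same kinetic step. From the saddle point the path followed at this level leads down to the aromatic ring and dinitrogen and passes the bicyclic adduct's geometry without stopping at a minimum.

Two new carbon-carbon bonds join the partners: C1-C9 forms at the carbon with the dimethylamino group, and C6-C8 forms at the carbon with the hydrogen. Two ring bonds of the triazine are lost: C1-N7 breaks and N5-C6 breaks. N5 and N7 leave as dinitrogen, `N#N`. The new ring is a pyridine, `CN(C)[c:1]1nc[cH:6][cH:8][c:9]1-c1cccnc1`, and its six atoms are C1, C9, C8, C6, the unlabelled carbon and the unlabelled nitrogen. C1 now bears the dimethylamino group and C9 the pyridine ring from the alkyne, on neighbouring ring atoms, and C6 and C8 each bear a hydrogen.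

Counted from the separated molecules: electronic energies, gas phase, geometries from B3LYP-D3(BJ)/def2-SVP throughout. 15.5 kcal/mol at B3LYP-D3(BJ)/def2-SVP, 24.8 kcal/mol at ωB97M-V/def2-TZVP: this step's barrier moves by +9.3 kcal/mol between the two. The class's own record, 296 steps computed alike: a median move of +4.1 kcal/mol, eight of ten from +3.0 kcal/mol to +6.4 kcal/mol: this step lies over the upper end of that span. On a next step computed alike the B3LYP-D3(BJ)/def2-SVP barrier and the class's median together estimate the barrier that ωB97M-V/def2-TZVP would give, allowance 2.3 kcal/mol: among the steps counted the allowance covered eight of ten or more. Taken as it is, this step's barrier at B3LYP-D3(BJ)/def2-SVP misses the one at ωB97M-V/def2-TZVP by 9.3 kcal/mol; adding the median gives 19.6 kcal/mol and leaves 5.2 kcal/mol: outside the allowance. This step is not among the 296 steps counted.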